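`[CH:9]#[N+:5][CH2-:1].N#CC[CH:2]=[CH2:7]>>N#CC[C@@H:2]1[CH2:1][N:5]=[CH:9][CH2:7]1`

`[CH:9]#[N+:5][CH2-:1].C1CC([CH:2]=[CH2:7])C1>>C1CC([C@H:2]2[CH2:1][N:5]=[CH:9][CH2:7]2)C1`

The two reactions shown share their class: either one, taken from left to right as drawn, is a 1,3-dipolar cycloaddition of a nitrile ylide to an alkene.

One change only, the group on C2: the cyanomethyl member carries a cyanomethyl group there, the cyclobutyl member a cyclobutyl group. Left-hand side, both members: two separate molecules. One is the ylide, with C9 triply bonded to N5, a formal plus on N5 and a formal minus on C1. The other is a terminal alkene, with C7 as its methylene end and C2 as its substituted end. Right-hand side, both members: one molecule. Each product holds a five-membered ring. New on the right are C9-C7 and C1-C2, the two bonds that form. C7-C2 drops to a single bond. C9 and N5 stand joined by a double bond, and the formal charges are gone. The cyanomethyl group is bonded to C2 through its methylene carbon, which bears the cyano group; the cyclobutyl group through one ring carbon. On both sides of each reaction the group sits directly on C2, an atom whose bonds change.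

For both members the reaction energy is taken between the separate, relaxed molecules of the two sides, right-hand side less left-hand side; two reaction energies within 1.0 kcal/mol of each other are too close to call; otherwise the more negative one is named as the lower; the reaction energies compared are electronic ones, for the gas phase; the structures of reactants and products were optimised once, at B3LYP-D3(BJ)/def2-SVP, and both levels use them.

The reaction energies at B3LYP/def2-SVP are -65.6 kcal/mol (the cyanomethyl member) and -64.5 kcal/mol (the cyclobutyl member), so that the cyanomethyl member lies 1.1 kcal/mol lower.

At B3LYP-D3(BJ)/def2-SVP the cyanomethyl member shows a reaction energy of -71.3 kcal/mol, the cyclobutyl member one of -70.7 kcal/mol, 0.6 kcal/mol from each other: no lower member is named.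

Subtracting the cyanomethyl member's reaction energy from the cyclobutyl member's gives the energy of a formal exchange: the cyclobutyl member's reaction forwards, the cyanomethyl member's backwards.

Between B3LYP/def2-SVP and B3LYP-D3(BJ)/def2-SVP the shifts in reaction energy are -5.7 kcal/mol for the cyanomethyl member, -6.2 kcal/mol for the cyclobutyl member; the difference was +1.1 kcal/mol and becomes +0.6 kcal/mol: a change of 0.5 kcal/mol.

For this class the count runs over 328 pairs, which draw on 315 reactions: this change of level shifts a reaction energy by 7.4 kcal/mol and the difference within a pair by 0.7 kcal/mol, median sizes; in eight pairs out of ten the difference changes by at most 1.3 kcal/mol; a lower member is named at B3LYP/def2-SVP in 192 pairs; at B3LYP-D3(BJ)/def2-SVP that member stays lower in 170, gives way in 2, and the call is too close in 20; this pair is one of the pairs counted for the class.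

If a further pair from the class is to be judged, take the difference at B3LYP-D3(BJ)/def2-SVP to be its value at B3LYP/def2-SVP: within 1.3 kcal/mol of that value eight times out of ten; of the 192 ranked pairs the ranking survives in 170; one reaction energy alone shifts by 7.4 kcal/mol in the median, at least double the 0.7 kcal/mol of a difference; the counts compare one setting with the other and give no verdict on either level.

This pair's own difference changes by 0.5 kcal/mol between the two settings, within the rule's 1.3 kcal/mol; at B3LYP/def2-SVP the lower reaction energy belongs to the cyanomethyl member; at B3LYP-D3(BJ)/def2-SVP the call is too close.

How often such an estimate holds was counted on some computed cases of the class; for further cases it may hold less often.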